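The forecaster could see the structures, the bonds that change, the level and the medium, and it could see no number from the calculation. The step as drawn: `CC[C:4](C)=[N+:2]=[N-:1].CCOC(=O)C[C:8]#[CH:5]>>CCOC(=O)C[C:8]1=[CH:5][C@@:4](C)(CC)[N:2]=[N:1]1`. The step drawn here, read from left to right, is a 1,3-dipolar cycloaddition of a diazo compound to an alkyne. Partner A is `CC[C:4](C)=[N+:2]=[N-:1]`, which bears N1, N2 and C4, and partner B is `[CH:5]#[C:8]CC(=O)OCC`, which bears C5 and C8.

Reading the drawing: C4 carries a methyl and an ethyl group and is bonded to N2, and N1 is the terminal nitrogen. On the other molecule C5 is the terminal carbon with its hydrogen, and C8 is the internal carbon, joined through a methylene to the ester group. That ester chain looks the same on both sides of the arrow, and so do the methyl and the ethyl on C4. Two bonds form, C4-C5 and N1-C8, and the product is a five-membered ring holding N1, N2, C4, C5 and C8. In that ring C4-N2 drops to a single bond. C5-C8, a triple bond on the left, is drawn as a ring double bond on the right. C4 ends with four single bonds, to its methyl, its ethyl, N2 and C5.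

The forecaster reasoned that the two alkyl groups raised the electron density at C4. It concluded that C4 would be the more nucleophilic end and the driving centre of the step. It expected the C4-C5 distance to be the shorter of the two at the transition state. The forecaster argued that the alkyl groups on C4 should lower the barrier. It thought the alkyne would be essentially unactivated, since a methylene would keep the ester group away from the triple bond. It assumed that building a quaternary carbon at C4 would add some cost. The forecaster judged that these effects would partly offset each other. It guessed a single figure for the barrier from that balance, and it guessed a length for each forming bond. The forecaster reasoned that forming two sigma bonds would release a lot of energy, and it concluded that the transition state should come early. It pictured both forming bonds as still long and the ring as far from closed.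

Now the calculation. The path runs in one stage, and the saddle point has a single imaginary frequency of 423i cm-1. Looking at that mode, of the stretching of the two forming bonds in the imaginary mode, C4-C5 makes up 60%, and of the stretching of the two forming bonds in the imaginary mode, N1-C8 makes up 40%.

Next, the height of the climb. Energies are given in electronic energy at ωB97M-V/def2-TZVP//B3LYP-D3(BJ)/def2-SVP in the gas phase and a barrier is counted from the separated molecules, unless something else is named. One figure to take apart is an 8.7 kcal/mol barrier at B3LYP-D3(BJ)/def2-SVP in the gas phase, in electronic energy, above the separated molecules. The 14.2 kcal/mol of electronic energy to distort partner A, the 8.2 kcal/mol of electronic energy to distort partner B and the electronic interaction energy of -13.7 kcal/mol between them add up to the barrier of 8.7 kcal/mol in electronic energy above the separated molecules at B3LYP-D3(BJ)/def2-SVP in the gas phase. Comparing the two molecules, the electronic distortion energy of partner B at B3LYP-D3(BJ)/def2-SVP in the gas phase, 8.2 kcal/mol, is smaller than that of partner A, 14.2 kcal/mol. The figure to hold onto for this step is an 11.4 kcal/mol barrier at ωB97M-V/def2-TZVP//B3LYP-D3(BJ)/def2-SVP in the gas phase, in electronic energy, above the separated molecules. The blind forecast of 14.0 kcal/mol for the barrier in electronic energy above the separated molecules at ωB97M-V/def2-TZVP//B3LYP-D3(BJ)/def2-SVP in the gas phase proved 2.6 kcal/mol too high. The step as a whole comes to a -62.9 kcal/mol reaction energy at ωB97M-V/def2-TZVP//B3LYP-D3(BJ)/def2-SVP in the gas phase, in electronic energy, between the separate, relaxed molecules of the two sides.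

Then the geometry of the saddle point. The optimised structure has a C4-C5 distance of 2.24 Å at the transition state. The forecast of 2.25 Å for C4-C5 proved 0.01 Å too long, which counts as a hit. The other forming bond stands at an N1-C8 distance of 2.39 Å. The forecast of 2.55 Å for N1-C8 proved 0.16 Å too long. For scale, the closed ring has a C4-C5 distance of 1.50 Å at the product end of the path and an N1-C8 distance of 1.44 Å.

The bond orders are of Wiberg's kind, in the IAO basis and the charges are IAO charges, at B3LYP-D3(BJ)/def2-SVP. With that settled, how far along is the structure? The two new bonds stand at a bond order of 0.29 for C4-C5 at the transition state and a bond order of 0.22 for N1-C8. The three bonds of the old framework show a bond order of 1.29 for C4-N2, a bond order of 2.58 for C5-C8 and a bond order of 2.28 for N2-N1. Charge next, molecule by molecule: partner A has given up 0.12 e of charge at the transition state, and partner B has taken up 0.12 e of charge at the transition state. Back to the new bonds, C4-C5 has made 28% of its change in bond order at the transition state, and N1-C8 has made 20% of its change in bond order. The two forming bonds have made 24% of their change in bond order on average. The blind forecast that the transition state would be early holds: the transition state is early.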